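On seeing `Fc1c[c:7]([cH:9][c:3](c1)F)Oc1c(nn(CCO)c1CC)CC.F[C:4](F)F>>F[C:4](F)([C@@H:9]1[C:7](C=C(C=[C:3]1F)F)Oc1c(CC)n(nc1CC)CCO)F`, the forecaster reasoned that the ring would give up its aromatic character in exchange for a strong carbon-carbon sigma bond. In kind, the step is an addition of a small carbon radical to a ring carbon of a six-membered aromatic ring.

What can be read from the drawing alone? C4 is the carbon of the trifluoromethyl radical. C9 is the ring carbon that carries hydrogen between C7 and C3, C7 bears the ether oxygen, and C3 bears a fluorine. One bond forms, C9-C4, and none breaks.

What, beyond the drawing, can be argued? The forecaster expected a clearly exothermic step with an early transition state. It reasoned that the oxygen lone pair on C7 would stabilise the developing radical and enrich C9. It expected the two fluorines to offset part of that benefit by lowering the electron density of the ring. The forecaster judged the trifluoromethyl radical very reactive. It also expected some dispersion attraction between the large substrate and the incoming radical, and that attraction should lower the energy of the transition state. An early transition state should leave C9-C4 long compared with its final length.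

What would test these arguments? Two quantities have to be known: the height of the barrier and the length of C9-C4 at the saddle point. Neither can be had from the drawing.

For an energy to mean anything, its setting has to be stated: values are gas-phase electronic energy, counted from the separate molecules. The neural network potential OrbMol v2 provided both energies and geometries.

What is the barrier, then? The calculation arrives at a barrier that comes to 2.2 kcal/mol. The blind guess of 3.0 kcal/mol for the barrier was 0.8 kcal/mol too high. One starting conformer underlies the barrier.

And what is the energy balance of the whole step? Here the computed value is a reaction energy that comes to -21.4 kcal/mol between the separate, relaxed molecules of both sides.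

What of the ring bonds beside the new one, C7-C9 and C9-C3? The optimised structures have C7-C9 of length 1.39 Å at the start of the path and a C9-C3 distance of 1.38 Å in the path's first minimum. Next come a C7-C9 distance of 1.42 Å in the transition state and a C9-C3 distance of 1.40 Å in the transition structure. Then stand a C7-C9 distance of 1.50 Å at the product end of the path and a C9-C3 distance of 1.50 Å at the path's product end.

That leaves the new bond itself, and its length needs a reference. The reference is a C9-C4 distance of 1.54 Å at the path's end. Against it stands a C9-C4 distance of 2.18 Å at the saddle. The forecast of 2.32 Å for C9-C4 was 0.14 Å too long. The potential approximates ωB97M-V/def2-TZVPD. A shift fitted to DFT on similar steps raised the energy of the separated reactants by four tenths of a kcal/mol.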